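`C[C:4](=O)[O:2]/[CH:3]=[CH:8]\[C:7](c1ccccn1)=[O:9]>>C[C:4](=O)[O:9]/[C:7](c1ccccn1)=[CH:8]\[CH:3]=[O:2]`

`C[C:4](=O)[O:2]/[CH:3]=[CH:8]\[C:7](c1ccoc1)=[O:9]>>C[C:4](=O)[O:9]/[C:7](c1ccoc1)=[CH:8]\[CH:3]=[O:2]`

One class holds both reactions shown: taken from left to right as drawn, either one is a 1,5-shift of an acyl group between the two oxygens of an enol ester of a 1,3-dicarbonyl compound.

The single change between the two structures is one ring: a six-membered ring with one nitrogen in the 2-pyridyl member, a five-membered ring with one oxygen in the 3-furyl member. In the 2-pyridyl member the ring nitrogen is bonded to the ring carbon that links the ring to the chain; in the 3-furyl member one ring carbon stands between the ring oxygen and that linking carbon. On the left-hand side of each reaction stands a ketone at C7, with O9 as its carbonyl oxygen, and the enol ester oxygen is O2 on C3, bearing the acetyl group through its carbon C4. On the right-hand side stands an aldehyde at C3, with O2 as its carbonyl oxygen, and the enol ester oxygen is O9 on C7. The new bond O9-C4 forms and O2-C4 breaks. C7-C8 rises to a double bond, and so does C3-O2; O9-C7 drops to a single bond, and so does C8-C3. On each side the ring is bonded directly to C7, an atom whose bonds change: the ketone carbon on the left-hand side, the enol carbon on the right-hand side.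

Reactants and products keep their gas-phase structures, and the solvent model is applied to these in a single-point calculation; a difference of 1.0 kcal/mol or less is too close to call; above that, the lower reaction energy is the more negative or less positive one; the four reaction energies are electronic energies, computed at B3LYP-D3(BJ)/def2-SVP; one definition serves both members: right-hand side less left-hand side, taken between the reactant and the product, each at its lowest located minimum. The reaction energies in the gas phase are 2.0 kcal/mol (the 2-pyridyl member) and 0.7 kcal/mol (the 3-furyl member); the 3-furyl member's reaction energy is the lower of the two, by 1.3 kcal/mol. The 2-pyridyl member's reaction energy in a conductor-like polarizable continuum model of acetonitrile amounts to 2.4 kcal/mol, the 3-furyl member's to 1.7 kcal/mol, 0.7 kcal/mol from each other: no lower member is named. The difference, the 3-furyl member's reaction energy less the 2-pyridyl member's, is what a formal exchange would cost or give: the 3-furyl member's reaction forwards together with the 2-pyridyl member's backwards. As the medium changes, the 2-pyridyl member's reaction energy shifts by +0.4 kcal/mol, the 3-furyl member's by +1.0 kcal/mol; the difference reads -1.3 kcal/mol in the gas phase and -0.7 kcal/mol in the conductor-like model of acetonitrile and so changes by 0.6 kcal/mol. From 222 reactions of this class 292 pairs were formed and counted: the median sizes are 0.2 kcal/mol for the shift of a reaction energy and 0.3 kcal/mol for the change of a difference; in eight pairs out of ten the change stays at 0.9 kcal/mol or less; 76 pairs can be ranked in the gas phase, and in the conductor-like model of acetonitrile the ranking is unchanged in 55, reversed in none and lost, as too close, in 21; that count includes this pair. For a pair of the class that was not counted, the difference in the gas phase is kept as the estimate in the conductor-like model of acetonitrile, with 0.9 kcal/mol either way covering eight cases out of ten; of the 76 ranked pairs the ranking survives in 55; here the difference is no steadier than a single reaction energy, whose median shift is 0.2 kcal/mol against 0.3 kcal/mol; agreement between the two settings is counted; the accuracy of the continuum model is a separate matter. For this pair the rule is off by 0.6 kcal/mol, a miss within the 0.9 kcal/mol that covers eight pairs in ten; and a ranking is possible in the gas phase (the 3-furyl member lower) but not in the conductor-like model of acetonitrile.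

How often such an estimate holds was counted on some computed cases of the class; for further cases it may hold less often.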